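Read from the drawing, `N[C:5](C/[CH:3]=[CH:6]\O)=[O:2]>>N[C@:5]12C[C@H:3]1[C@@H:6](O)[O:2]2` starts from one open-chain molecule whose reacting atoms carry plain groups: C5 is the carbonyl carbon of a primary amide, bearing the amino group and double-bonded to O2, while C6 is one end of a carbon-carbon double bond and bears a hydroxyl group and one hydrogen. A class here gathers steps in which the same bonds change; in this step a carbon-carbon bond forms, a carbon-oxygen bond forms, a carbon-carbon double bond becomes a single bond and a carbon-oxygen double bond becomes a single bond; its fellow members are steps that start from one molecule, from a public data set, recomputed here. Of a structure only the changing bonds, and which of them have an atom in common, decide on membership; 9 non-hydrogen atoms is the largest member's size. C3, the other end of that double bond, bears one hydrogen and is tied to C5 through a methylene carbon, and as drawn the hydroxyl group and the methylene carbon stand cis across C6-C3. C5-C3 forms between the carbonyl carbon and the alkene carbon that holds the methylene link. C6-O2 forms between the hydroxyl-bearing carbon and the carbonyl oxygen. C6-C3 drops to a single bond, and C5-O2 drops to a single bond. The product is a fused bicycle: C5-C3 closes a three-membered carbocycle with the methylene carbon and is shared with a second ring that holds O2 and C6. C5 now bears the amino group and O2 at one fusion carbon, C3 is the other fusion carbon with its hydrogen, C6 bears hydroxyl, hydrogen and O2, and O2 is a ring oxygen between C5 and C6. In this class one molecule passes through the saddle point; level, geometries and harmonic frequencies: B3LYP-D3(BJ)/def2-SVP, gas phase; both barriers count from the minimum at the reactant end of the path. Vibrations keep half a quantum each even at absolute zero: the zero-point energy; its change on the way to the saddle point goes into the barrier. This step's barrier: 72.4 kcal/mol in electronic energy, 70.8 kcal/mol with zero-point energy; the correction is -1.6 kcal/mol. 107 steps counted for the class: a median correction of -1.6 kcal/mol, four in five between -2.5 kcal/mol and -1.0 kcal/mol; this step's correction lies inside that range. With only the electronic barrier of a further step in hand: take off 1.6 kcal/mol, keep 0.9 kcal/mol as margin; at least four of five counted steps lay inside. Applied here the rule yields 70.8 kcal/mol, the calculation 70.8 kcal/mol; that leaves 0.0 kcal/mol, which is inside the margin.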